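The forecaster could see the two structures, which bonds change, the level, the medium and what was asked. It could see no number of the calculation.

What does the drawing offer? The step as drawn is `CC(C)/[CH:9]=[N+:8](\C)[CH2-:2].CC[C:3]#[CH:1]>>CC[C:3]1=[CH:1][CH2:2][N:8](C)[C@H:9]1C(C)C`.

As drawn, from left to right, this step is a 1,3-dipolar cycloaddition of an azomethine ylide to an alkyne.

Partner A is `[CH2-:2]/[N+:8](C)=[CH:9]/C(C)C`, which bears C2, N8 and C9, and partner B is `[CH:1]#[C:3]CC`, which bears C1 and C3.

Which atoms take part? In partner A, C2 is a methylene end with a formal negative charge. N8 has a formal positive charge and carries a methyl group. C9 carries the isopropyl group and is double-bonded to N8. In partner B, C1 is the terminal carbon of the triple bond and C3 carries the ethyl group. Two bonds form, C9-C3 and C2-C1, and a ring of five atoms closes in the product. C9-N8 drops to a single bond. The triple bond C3-C1 stands as a double bond in the product.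

What barrier should these partners meet? The forecaster reasoned that partner A would be very reactive because it lacked a withdrawing group. It expected a high occupied frontier orbital on partner A. It expected partner B to be electronically plain with only an ethyl group. The forecaster expected a barrier above that of an activated alkyne and below that of unactivated diene chemistry. It thought the cost would lie in bringing two partners into a rigid arrangement of five centres.

What should the saddle point look like? The forecaster expected a short C2-C1 at the transition state because it would join two unencumbered ends. The forecaster expected a longer C9-C3 there because it would join the atoms bearing the isopropyl and ethyl groups. The forecaster reasoned that the step should be strongly exergonic because two pi bonds and a charge pair would give way to two sigma bonds. It expected an early transition state for that reason.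

What kind of path does the calculation describe? The path runs in one stage, with a single imaginary frequency of 239i cm-1 at its saddle point.

How much energy is at stake? Here the level is PBE0-D3(BJ)/def2-TZVP//B3LYP-D3(BJ)/def2-SVP in the gas phase, energies are told in free energy (low modes after Grimme, 1 M) and a barrier is measured from the complex of the two partners, save where something else is named. Across the whole step the calculation gives a -71.2 kcal/mol reaction energy in free energy (low modes after Grimme, 1 M) between the minima at the two ends of the path at PBE0-D3(BJ)/def2-TZVP//B3LYP-D3(BJ)/def2-SVP in the gas phase.

And the climb itself? The computed path has a 6.7 kcal/mol barrier in free energy (low modes after Grimme, 1 M) above the complex of the two partners at PBE0-D3(BJ)/def2-TZVP//B3LYP-D3(BJ)/def2-SVP in the gas phase. The blind forecast of 17.0 kcal/mol for the barrier in free energy (low modes after Grimme, 1 M) above the complex of the two partners at PBE0-D3(BJ)/def2-TZVP//B3LYP-D3(BJ)/def2-SVP in the gas phase came out 10.3 kcal/mol too high.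

What does the meeting cost each partner? The electronic distortion energy of partner B at B3LYP-D3(BJ)/def2-SVP in the gas phase, 5.6 kcal/mol, is larger than that of partner A, 4.0 kcal/mol. Against this stands an electronic interaction energy of -11.5 kcal/mol between the two distorted partners at the transition state at B3LYP-D3(BJ)/def2-SVP in the gas phase.

How long are the forming bonds at the saddle point? The optimised structure has a C2-C1 distance of 2.49 Å at the transition state. The forecast of 2.20 Å for C2-C1 came out 0.29 Å too short. At the other new bond the calculation has a C9-C3 distance of 2.67 Å. The forecast of 2.45 Å for C9-C3 came out 0.22 Å too short. The finished ring has a C9-C3 distance of 1.55 Å at the product end of the path and a C2-C1 distance of 1.51 Å.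

Which way does charge move between the partners? The charges are IAO charges and the bond orders are of Wiberg's kind, in the IAO basis, at B3LYP-D3(BJ)/def2-SVP. The gap from the HOMO of partner A to the LUMO of partner B at B3LYP-D3(BJ)/def2-SVP, 5.0 eV, is smaller than the gap from the HOMO of partner B to the LUMO of partner A at B3LYP-D3(BJ)/def2-SVP, 7.2 eV. In the computed structure, partner A has given up 0.12 e of charge at the transition state, and partner B has taken up 0.12 e of charge at the transition state.

How far has the system come at that point? The two new bonds carry a C9-C3 bond order of 0.16 at the transition state and a C2-C1 bond order of 0.20. The bonds already present in the partners show a C9-N8 bond order of 1.34, a C2-N8 bond order of 1.34 and a C3-C1 bond order of 2.67. On average the two forming bonds stand at 18% of their change in bond order. The blind forecast that the transition state would be early holds: the transition state is early.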